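How high is the barrier of this step, and what does that one word, barrier, actually mean?

Let us start with the bonds in `CC(C)(C)[C@H:3]1[C:1](=O)[CH:7]=[C:6]1Cl>>CC(C)(C)/[CH:3]=[C:6](\Cl)[CH:7]=[C:1]=O`. C1-C3 breaks. C1-C7 rises to a double bond. C6-C3 rises to a double bond. C7-C6 drops to a single bond. On the left stands a four-membered ring with a carbonyl group. The tert-butyl group sits on C3 and the chlorine on C6. On the right the ring is gone, and an open chain ends in the carbon-oxygen double bond. As drawn, from left to right, this step is an electrocyclic ring opening of a cyclobutenone to a vinylketene.

Your question now splits into several. How high does the path climb between these two structures? From which point on the path do we count? What happens to the number when the same geometries go to other levels of theory? And what happens when a medium surrounds the molecule? We can take these one at a time.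

We need a convention before any energy. Unless the sentence names something else, read every energy as electronic energy at ωB97M-V/def2-TZVP on geometries from B3LYP-D3(BJ)/def2-SVP in the gas phase and every barrier as measured from the reactant at its lowest located minimum. For this step, the calculation arrives at a barrier that comes to 27.9 kcal/mol above the reactant at its lowest located minimum, in electronic energy at ωB97M-V/def2-TZVP//B3LYP-D3(BJ)/def2-SVP in the gas phase.

Next, the starting point. One molecule goes in on the left, and the count above begins from that molecule. Another zero is the minimum that the path itself reaches on the reactant side. From that point the calculation shows a barrier that comes to 27.9 kcal/mol above the minimum at the reactant end of the path, in electronic energy at ωB97M-V/def2-TZVP//B3LYP-D3(BJ)/def2-SVP in the gas phase.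

Now the level of theory. The geometries stay as they are, and only the energy method applied to them changes. On the geometries optimised at B3LYP-D3(BJ)/def2-SVP, the saddle point's and those of the minima on both sides, the barrier in electronic energy above the reactant at its lowest located minimum in the gas phase comes to 24.3 kcal/mol at B3LYP-D3(BJ)/def2-SVP, 27.2 kcal/mol at M06-2X/6-311+G(d,p), 27.3 kcal/mol at PBE0-D3(BJ)/def2-SVP, 28.2 kcal/mol at ωB97X-D/def2-TZVP and 27.9 kcal/mol at ωB97M-V/def2-TZVP. Each of these can also be read as a shift from the level that supplied the geometries. Set against B3LYP-D3(BJ)/def2-SVP, M06-2X/6-311+G(d,p)//B3LYP-D3(BJ)/def2-SVP raises the barrier, counted from the reactant at its lowest located minimum, by 2.9 kcal/mol; both barriers are in electronic energy in the gas phase. In the same way, set against B3LYP-D3(BJ)/def2-SVP, PBE0-D3(BJ)/def2-SVP//B3LYP-D3(BJ)/def2-SVP raises the barrier, counted from the reactant at its lowest located minimum, by 3.0 kcal/mol; both barriers are in electronic energy in the gas phase. Likewise, set against B3LYP-D3(BJ)/def2-SVP, ωB97X-D/def2-TZVP//B3LYP-D3(BJ)/def2-SVP raises the barrier, counted from the reactant at its lowest located minimum, by 3.9 kcal/mol; both barriers are in electronic energy in the gas phase.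

What about a surrounding medium? Two media come next, each in two continuum models. The barrier, counted from the reactant at its lowest located minimum, rises by 1.4 kcal/mol on the way from the gas phase into a conductor-like polarizable continuum model of acetonitrile, at B3LYP-D3(BJ)/def2-SVP, in electronic energy. In the second model of that medium, the barrier, counted from the reactant at its lowest located minimum, rises by 1.6 kcal/mol on the way from the gas phase into the SMD (solvation model based on density) continuum model of acetonitrile, at B3LYP-D3(BJ)/def2-SVP, in electronic energy. Turning to the other medium, the barrier, counted from the reactant at its lowest located minimum, moves by 0.8 kcal/mol on the way from the gas phase into a conductor-like polarizable continuum model of toluene, at B3LYP-D3(BJ)/def2-SVP, in electronic energy: the two values count as about the same. With its second model, the barrier, counted from the reactant at its lowest located minimum, moves by 1.0 kcal/mol on the way from the gas phase into the SMD (solvation model based on density) continuum model of toluene, at B3LYP-D3(BJ)/def2-SVP, in electronic energy: the two values count as about the same.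

Last, where does the step lead? The step ends with a 3.9 kcal/mol reaction energy between the minima at the two ends of the path, in electronic energy at ωB97M-V/def2-TZVP//B3LYP-D3(BJ)/def2-SVP in the gas phase. The path also has a 2.1 kcal/mol reaction energy between the minima at the two ends of the path, in electronic energy at B3LYP-D3(BJ)/def2-SVP in the gas phase.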